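On the reactant side of `O=[N+]([O-])c1ccc([N:1]2[C:6](=O)[CH2:2][CH2:5]2)cc1>>O=[N+]([O-])c1ccc([N:1]=[C:6]=O)cc1.[CH2:2]=[CH2:5]`, a benzene ring carrying a nitro group sits on N1, a carbonyl oxygen sits on C6, and C2 and C5 are methylene carbons with two hydrogens each. The step drawn here, read from left to right, is a [2+2] cycloreversion of a beta-lactam to an alkene and an isocyanate. The reactant, `O=[C:6]1[CH2:2][CH2:5][N:1]1c1ccc([N+](=O)[O-])cc1`, is a single molecule with a four-membered ring of N1, C6, C2 and C5, joined in that order, with C5 bonded to N1 to close it. N1 has three neighbours, C6, C5 and a carbon of the benzene ring, and carries no hydrogen. C6 stands between N1 and C2 and carries the carbonyl oxygen. C2 is the methylene carbon next to the carbonyl carbon, and C5 is the methylene carbon next to the nitrogen. The nitro group stands para to N1 and is drawn with a positively charged nitrogen and a negatively charged oxygen, while the molecule as a whole is neutral. Neither the nitro group nor the benzene ring holds a reacting atom: their bonds are drawn the same on both sides. All four bonds of the ring change. Two of them break: C2-C6 breaks, and C5-N1 breaks. These two share no atom and are opposite edges of the ring. The other two are also opposite edges: C2-C5 rises to a double bond, and N1-C6 rises to a double bond. No pair of atoms that is unbonded in the reactant becomes bonded, and the carbonyl oxygen stays on C6. The products are two separate molecules, `O=[C:6]=[N:1]c1ccc([N+](=O)[O-])cc1` and `[CH2:2]=[CH2:5]`. In the one that keeps the benzene ring, C6 bears two double bonds, to N1 and to oxygen, and N1 has two neighbours, the benzene ring and C6; the other consists of C2 and C5, each bearing two hydrogens. In this class one molecule passes through the saddle point; level, geometries and harmonic frequencies: B3LYP-D3(BJ)/def2-SVP; an ideal gas, 298.15 K, 1 atm; barriers count from the reactant at its lowest located minimum. The Gibbs free energy of activation is the electronic barrier plus the changes in zero-point energy and thermal enthalpy, plus the entropy term, which is minus the temperature times the change in entropy. This reaction's barrier: 57.8 kcal/mol in electronic energy, 53.3 kcal/mol in free energy; the correction is -4.5 kcal/mol. The entropy term alone comes to -1.7 kcal/mol: a single molecule keeps its translation and nearly all its rotation on the way to the saddle point. In the 43 reactions counted for this class the median correction is -3.8 kcal/mol, four in five from -4.8 kcal/mol to -2.3 kcal/mol; here it lies inside that range. A margin of 1.5 kcal/mol around the electronic barrier less 3.8 kcal/mol took in at least four in five of these reactions: keep it for a further reaction. For this reaction the median correction gives 54.0 kcal/mol, the computed barrier 53.3 kcal/mol: a gap of 0.7 kcal/mol, inside the margin.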